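How high is the barrier in this step? We put the step on the board and read it before we touch any energy: `[Au+:3]<-1(<-[P:4](c2ccccc2)(C)C)<-[C:5](C)#[C:2]1c1c(ccc(C(NCCn2c(C)cc3c2cccc3)=O)c1)[NH2:1]>>[Au:3](<-[P:4](C)(c1ccccc1)C)[C:2]1c2cc(ccc2[NH2+:1][C:5]=1C)C(NCCn1c2ccccc2cc1C)=O`.

OrbMol v2 (a neural network potential) provided both energies and geometries.

We begin on the left. Au3 sits side-on on the alkyne carbons C2 and C5, and C5 carries a methyl group. At the start Au3 holds dimethylphenylphosphine. C2 is bonded to a benzene ring, and the ring carbon next door carries the amino nitrogen N1. Across the ring from N1, an amide leads through an ethyl chain to the nitrogen of a methylindole, a long tail that stays the same on both sides of the drawing.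

On the right, a five-membered ring holds N1, C5, C2 and the benzene carbons between them. N1 carries two hydrogens and a positive charge, and Au3 sits on C2 with its phosphine.

What happens here is the attack of an ortho heteroatom on an aryl alkyne bound to gold.

By the drawing, C5-N1 forms while Au3-C5 breaks. The whole carries a single positive charge, and the counterion was left out.

What does the gold do as N1 comes in? Au3-C5 comes to 2.81 Å in the transition state, against 2.31 Å before the step and 3.09 Å after the step. Au3-C2 passes from 2.29 Å through 2.10 Å at the saddle point to 2.06 Å.

How far along is the new ring at the transition state? C5-N1 goes from 2.31 Å in the transition structure to 1.52 Å after the step.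

What becomes of the alkyne and of the line through the gold? C2-C5 is 1.22 Å before the step, 1.26 Å at the transition state and 1.33 Å after the step. The angle Au3-C2-C5 is 76° before the step, 111° at the saddle point and 130° after the step. The angle P4-Au3-C2 runs from 171° at the saddle to 175° after the step.

OrbMol v2 was fitted to ωB97M-V/def2-TZVPD, and a small network taught at this level on similar steps corrected the electronic energies.

Now we turn to the energies and write them on the board.

Values are gas-phase electronic energy, measured from the starting minimum.

Our answer to the opening question is a 17.1 kcal/mol barrier.

The barrier is that of one initial conformer.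

Where does the end sit against the start? The end lies 2.1 kcal/mol below the start. Zero-point energy is left out of the electronic energies.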